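`CC(=O)OCC[C@@:2]1([O:7]C)[N:1]=[N:6]1`

Look at C2 in the reactant, `CC(=O)OCC[C@@:2]1([O:7]C)[N:1]=[N:6]1`: it carries O7 of a methoxy group and a chain of two methylene groups that ends at the oxygen of an acetate ester, and it is also tied to both N1 and N6. The reaction as drawn is `CC(=O)OCC[C@@:2]1([O:7]C)[N:1]=[N:6]1>>CC(=O)OCC[C:2][O:7]C.[N:1]#[N:6]`. As drawn, from left to right, this step is a loss of dinitrogen from a diazirine to a carbene. The diazirine ring of the reactant has three atoms, one carbon and two nitrogens, with a double bond drawn between the nitrogens. C2 is the ring carbon and bears no hydrogen. N1 and N6 are the ring nitrogens, and neither of them bears a substituent. The methyl of the methoxy group sits on O7. On the product side stand two separate molecules. One is the carbene `CC(=O)OCC[C:2][O:7]C`, in which C2 has two neighbours, O7 and the methylene carbon of the chain, and the ester end of the chain is drawn as in the reactant. The other is dinitrogen, `[N:1]#[N:6]`, a molecule of two atoms, N1 and N6. C2-N1 breaks and C2-N6 breaks, and the product side shows no bond between new partners. N1-N6 is drawn double on the left and triple on the right.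

All energies are electronic energies in the gas phase; both levels are run on one set of geometries, from B3LYP-D3(BJ)/def2-SVP; reaction energies are differences between the separate, relaxed molecules of the two sides. From M06-2X/def2-TZVP to ωB97M-V/def2-TZVP this step's reaction energy goes from 0.8 kcal/mol to -1.6 kcal/mol; that is a shift of -2.4 kcal/mol; so the reaction energy changes sign with the level. For this class (107 counted steps), the median shift is -2.6 kcal/mol and eight of ten fall between -2.9 kcal/mol and -1.8 kcal/mol; among those counted, this step lies inside that span. With a further step of this class in hand, the estimate of the reaction energy at ωB97M-V/def2-TZVP is the value at M06-2X/def2-TZVP less 2.6 kcal/mol, give or take 0.8 kcal/mol, as far as that span reaches from the median; the margin is on the shift between the two levels alone, not on how accurate either level is. Worked on this step, 0.8 kcal/mol less 2.6 kcal/mol makes -1.8 kcal/mol; the value computed at ωB97M-V/def2-TZVP is -1.6 kcal/mol; the difference, 0.2 kcal/mol, is inside the margin.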